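Two bonds change in `c1(ccc(cc1)F)N1CC[N:8](CC1)Cn1c2ncccc2oc1=O.O=C(NC)[CH2:3][Cl:9]>>[N+:8]1([CH2:3]C(NC)=O)(CCN(CC1)c1ccc(cc1)F)Cn1c2c(oc1=O)cccn2.[Cl-:9]`: N8-C3 forms and C3-Cl9 breaks. The change drawn is an SN2 attack on an alkyl halide by a tertiary amine. The substrate contains a six-membered piperazine ring, and one of the two ring nitrogens carries a fluorophenyl group. The other ring nitrogen, N8, has three carbon neighbours: two ring methylene carbons and a methylene carbon that links it to a nitrogen of a second ring system. That ring system is a five-membered ring bearing a carbonyl group, fused to a pyridine ring. In the chloroacetamide, C3 is a methylene carbon between Cl9 and the carbonyl carbon of the methylamide group. In the product, N8 has four carbon neighbours and a formal positive charge, and Cl9 is a chloride ion, no longer bonded to C3.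

How close are N8 and C3 at the transition state, and how far has C3-Cl9 stretched? The calculation shows C3-Cl9 of length 1.79 Å at the start of the path, and the saddle point shows an N8-C3 length of 2.00 Å and C3-Cl9 at 2.40 Å at the saddle. For the new bond, the computed structure shows N8-C3 measuring 1.51 Å at the path's end.

How far has each bond changed in electronic terms? For this question, bond orders (Wiberg) and charges come from GFN2-xTB. The transition state carries a bond order of 0.39 for N8-C3 at the saddle point beside a bond order of 0.46 for C3-Cl9.

Which of the two partners gives electrons? Of the two, the substrate has given up charge at the saddle point, and the chloroacetamide has taken up charge at the transition state.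

How high is the barrier for this step? OrbMol v2 (a neural network potential) supplied energies and coordinates. Throughout, numbers mean gas-phase free energy (298 K, 1 atm, low modes after Grimme), measured from the two partners' complex, save where noted. The step has a barrier that comes to 37.8 kcal/mol. The path began from one initial conformer. The potential aims to copy ωB97M-V with def2-TZVPD.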